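`C#CC(C)(O)[C:8](C)([OH:2])[CH2:7]C`

Study note on one step. C8 carries a methyl group, the hydroxyl oxygen O2, an ethyl group attached through its methylene carbon C7, and a neighbouring tertiary carbon that bears a methyl group, a hydroxyl group and an ethynyl group: `C#CC(C)(O)[C:8](C)([OH:2])[CH2:7]C>>C#CC(C)(O)[C:8](C)=[O:2].C[CH3:7]`. What changes in this step is this: a carbon-hydrogen bond forms, a carbon-carbon bond breaks, a hydrogen-oxygen bond breaks and a carbon-oxygen single bond becomes a double bond; the class of this step holds steps that start from one molecule, taken from two public data sets and computed anew, that share one pattern of such changes with it. In the steps of one class the same bonds change and the same ones share an atom; the members have at most 10 non-hydrogen atoms.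

The reactant is one open-chain molecule, a diol whose two hydroxyl-bearing carbons are directly bonded, with a terminal alkyne on one of those carbons. C8 has four non-hydrogen neighbours and no hydrogen of its own. C7 has two hydrogens, the terminal methyl group of the ethyl chain and its bond to C8. O2 is bonded to C8 and to H2, the hydroxyl hydrogen. As drawn, the four reacting atoms form a chain: H2 on O2, O2 on C8, C8 on C7. H2 and C7 have no bond between them in the reactant. At the saddle point, these four atoms form a ring of four atoms.

Two bonds break, O2-H2 and C8-C7. One bond forms, C7-H2. C8-O2 rises to a double bond. One molecule gives two. The new C7-H2 bond completes ethane, with C7 now bearing three hydrogens and a methyl group. The new carbonyl group makes the other product a methyl ketone: C8 bears the doubly bonded O2, its methyl group and the neighbouring tertiary carbon.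

B3LYP-D3(BJ)/def2-SVP, gas phase, for energies, geometries and harmonic frequencies alike; in this class one molecule passes through the saddle point, and both barriers count from the minimum at the reactant end of the path. Vibrations keep half a quantum each even at absolute zero: the zero-point energy; its change on the way to the saddle point goes into the barrier. This step has an electronic barrier of 81.2 kcal/mol; with zero-point energy it stands at 76.4 kcal/mol: a correction of -4.8 kcal/mol. The class is counted over 191 steps: their median correction is -4.9 kcal/mol, and four in five of them fall between -5.7 kcal/mol and -3.9 kcal/mol; the step told here lies inside that range. A margin of 1.0 kcal/mol around the electronic barrier less 4.9 kcal/mol took in at least four in five of these steps: keep it for a further step. Tried on this step: 81.2 kcal/mol with 4.9 kcal/mol taken off comes to 76.3 kcal/mol; the calculation gives 76.4 kcal/mol: 0.1 kcal/mol off, inside the margin.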